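`c1cc([C@@H:8]([O:4][CH:9]=[CH2:1])[CH:6]=[CH2:3])ccn1`

I read two drawings and stay with what they show. Each is an allyl vinyl ether. O4 carries a vinyl group, C9 and C1. C8 carries O4 and another vinyl group, C6 and C3. C8 also carries the group that varies: a 4-pyridyl ring in `[CH2:1]=[CH:9][O:4][C@@H:8]([CH:6]=[CH2:3])c1ccncc1`, a formyl group in `[CH2:1]=[CH:9][O:4][C@@H:8]([CH:6]=[CH2:3])C=O`. Now the bonds. C1-C3 forms and O4-C8 breaks. C9-O4 and C8-C6 rise to double bonds, while C1-C9 and C6-C3 drop to single bonds. The reacting atoms form a ring of six atoms at the transition state, a boat in both members. So the varied group sits directly on a reacting atom, the one that loses its bond to oxygen.

What should that group do? The forecaster reasoned that C8 would turn electron-poor and partly radical-like at the transition state. The forecaster argued that an aryl ring would stabilize such a center through its pi system. It thought that the 4-pyridyl ring would also gain conjugation with the forming double bond. The forecaster thought that a formyl group would pull density away from a carbon already losing density to the departing oxygen. It judged that any conjugation of the formyl group would be too weak to offset that penalty. The forecaster concluded that the 4-pyridyl member would have the lower barrier, and it guessed a figure for the gap between the two.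

Barriers are counted from the reactant at its lowest located minimum; unless something else is named they are given in electronic energy, in the gas phase, at ωB97M-V/def2-TZVP//B3LYP-D3(BJ)/def2-SVP. On the direction of the effect, the blind forecast that the 4-pyridyl member would have the lower barrier does not hold: the barrier in electronic energy above the reactant at its lowest located minimum at ωB97M-V/def2-TZVP//B3LYP-D3(BJ)/def2-SVP in the gas phase for the formyl member, 35.3 kcal/mol, is lower than that for the 4-pyridyl member, 36.9 kcal/mol. The blind forecast of 2.0 kcal/mol for the gap by which the 4-pyridyl member would lie below the other, both barriers taken in electronic energy above the reactant at its lowest located minimum at ωB97M-V/def2-TZVP//B3LYP-D3(BJ)/def2-SVP in the gas phase, came out 3.6 kcal/mol too large. With the formyl group on C8 in place of the 4-pyridyl ring, the barrier in electronic energy above the reactant at its lowest located minimum at ωB97M-V/def2-TZVP//B3LYP-D3(BJ)/def2-SVP in the gas phase of the formyl member lies 1.6 kcal/mol below that of the 4-pyridyl member.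

I turn to the two transition states now. Bond orders are Wiberg bond orders in the IAO basis, at B3LYP-D3(BJ)/def2-SVP. The bond on the changed carbon is O4-C8, and I take it up next, along with the overall progress. The two members are about the same in the O4-C8 distance and the mean share of their change in bond order that the two forming and breaking bonds have made, all at the transition state.

Now the forming bond, C1-C3. C1-C3 at the transition state of the formyl member, 2.60 Å, is longer than that bond at the transition state of the 4-pyridyl member, 2.48 Å.

I check each member on its own. At the transition state of the 4-pyridyl member, C1-C3 is less advanced than O4-C8. O4-C8 is further along than C1-C3 at the transition state of the formyl member.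

How evenly do the two bonds change? The synchronicity at the transition state of the formyl member, 0.53, is smaller than that at the transition state of the 4-pyridyl member, 0.61.

Where on the path does the saddle point sit? The transition state is central in both members.

And where does the step end? The reaction energy in electronic energy between the separate, relaxed molecules of the two sides at ωB97M-V/def2-TZVP//B3LYP-D3(BJ)/def2-SVP in the gas phase for the formyl member, -21.8 kcal/mol, is lower than that for the 4-pyridyl member, -18.0 kcal/mol.

Does the C1-C3 distance at the transition state go along with the barrier here?

In this pair the lower barrier in electronic energy above the reactant at its lowest located minimum at ωB97M-V/def2-TZVP//B3LYP-D3(BJ)/def2-SVP in the gas phase goes with the longer C1-C3 distance at the transition state.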